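The bonds that form and break are read straight off `O[CH:13]=[O:11].O1[CH2:5][CH:2]1[CH3:10]>>O[CH:13]([OH:11])[CH2:5]O[CH:2]=[CH2:10]` and `[CH2:12]=[CH2:3].[H]/N=N\[C:1](=O)[CH2:6]C>>[H]/N=N\[C:1](=O)[CH2:3][CH2:12][CH2:6]C`, the first reaction and the second reaction. Two bonds form in the first reaction and two break. C13-C5 forms between the carbon of formic acid and a ring carbon of the epoxide, and O11-H10 forms at the carbonyl oxygen of the acid. C5-C2 breaks between the two ring carbons, and C10-H10 breaks at the methyl group. Two bonds form in the second reaction and one breaks. C3-C1 forms between one ethylene carbon and the carbonyl carbon of the partner, and C12-C6 forms between the other ethylene carbon and the methylene carbon of the ethyl group. C6-C1 breaks between that methylene carbon and the carbonyl carbon.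

The left side of the first reaction holds two small molecules. Formic acid has one carbon, C13, which bears a hydrogen, a hydroxyl group and a double bond to O11. The epoxide is a three-membered ring of one oxygen, C5 and C2. C5 is a ring methylene carbon, while C2 bears one hydrogen and the methyl carbon C10, and H10 is one of the three hydrogens on C10. In the product C13-O11 drops to a single bond and C2-C10 rises to a double bond. O11 now carries the former H10, and C13 bears two hydroxyl groups, its own hydrogen and the new bond to C5. The ring oxygen stays bonded to C5 and to C2, and the three-membered ring is gone. That oxygen now links an open chain: on one side the methylene carbon C5, on the other the vinyl group made of C2 and C10. The product is a vinyl ether whose other oxygen substituent is a two-carbon unit ending in a carbon with two hydroxyl groups. Three things at the start have vanished from this product: the carbonyl group, the methyl group and the epoxide ring. Two things are new: a carbon-carbon double bond and a second hydroxyl group. At the transition state the reacting atoms form a ring of six atoms: C13, O11, H10, C10, C2 and C5.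

The second reaction also starts from two molecules. Ethylene is two methylene carbons, C3 and C12, joined by a double bond. Its partner has a carbonyl carbon, C1, that bears the carbonyl oxygen, an ethyl group attached through C6, and a diazene unit of two nitrogens joined by a double bond, with a hydrogen on the outer nitrogen. In the product C3-C12 drops to a single bond. The two ethylene carbons now stand between C1 and C6. In place of the ethyl group the carbonyl carbon now bears a butyl group. The diazene unit and the carbonyl oxygen pass through unchanged, and every hydrogen stays on the atom that held it. Gone is the carbon-carbon double bond of ethylene; no double bond is new. At the transition state the reacting atoms form a ring of four atoms: C1, C6, C12 and C3.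

Read side by side, the two drawings share several features. Each reaction joins two molecules into one, spends a double bond of one partner and breaks a carbon-carbon bond of the other. Neither product holds a ring. The drawings part in other places. The first reaction opens a three-membered ring, while the second has no ring on either side of the arrow. The first spends a carbon-oxygen double bond and gains a carbon-carbon double bond, while the second spends a carbon-carbon double bond and gains none. The first reaction holds seven heavy atoms, three of them oxygen; the second holds eight, with one oxygen and two nitrogens. Counting the bonds to hydrogen on the left of each arrow gives eight in the first reaction and ten in the second. Within the pair, in the first reaction a hydrogen is among the atoms whose bonds form or break, in the second reaction none is; both start from two molecules and end as one; the two are paired because their electronic barriers lie within 5.0 kcal/mol, their heavy atoms within three, they share no molecule and are not of one class.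

All barriers here stand at ωB97M-V/def2-TZVP on geometries from B3LYP-D3(BJ)/def2-SVP in the gas phase; each barrier is counted from the separated molecules. Temperature 298.15 K; zero-point and thermal terms from a frequency calculation at B3LYP-D3(BJ)/def2-SVP. The first reaction's barrier in kcal/mol: electronic energy 67.8; with zero-point energy 65.9; enthalpy 65.1; free energy (harmonic, 1 atm) 78.2; free energy (low modes after Grimme, 1 M) 76.3. The second reaction's barrier in kcal/mol: electronic energy 68.2; with zero-point energy 69.6; enthalpy 68.4; free energy (harmonic, 1 atm) 81.4; free energy (low modes after Grimme, 1 M) 79.3. Moving the standard state from 1 atm to 1 M lowers both free-energy barriers by 1.9 kcal/mol at 298.15 K (RT ln 24.46): in each reaction two molecules become one saddle point. The low modes' treatment after Grimme moves the first reaction's barrier by about +0.1 and the second's by about -0.2 kcal/mol in the last step, apart from the standard state.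

In electronic energy the two barriers lie within 1.0 kcal/mol of each other; in free energy (low modes after Grimme, 1 M) the second reaction's is the higher by 3.0 kcal/mol. Zero-point energy gives -3.3, the step to enthalpy +0.4, the step to free energy +0.1 and the last step +0.2 kcal/mol to the first reaction's barrier less the second's: in sum -2.6 kcal/mol, from -0.4 kcal/mol in electronic energy to -3.0 kcal/mol in free energy (low modes after Grimme, 1 M); a plus raises the first reaction's barrier against the second's. No other step moves the gap as far as zero-point energy does; in 57 of every 100 pairs of this kind (a hydrogen at the changing bonds in one reaction alone; both from two molecules to one) drawn as this one is, computed alike, in which one step leads at all, the same step leads. With zero-point energy the first reaction's barrier changes by -1.9 and the second reaction's by +1.4 kcal/mol: the lower step, by 3.3 kcal/mol, is the first reaction's. C10-H10 breaks at the methyl group of the epoxide, the group that gives up H10 to O11. The first reaction has eight modes above 2,500 cm-1 in the two separate molecules and seven at the saddle point; the second has ten and ten; in both the first count equals the number of bonds to hydrogen atoms; in the first reaction one bond to hydrogen breaks, C10-H10, and one such mode is missing at the saddle point; in the second reaction none breaks and none is missing. Each drawing carries its bonds to hydrogen on several atoms, and their stretches stand apart from everything else: of the two zero-point steps the modes above 2,500 cm-1 give -4.1 in the first reaction and +0.3 kcal/mol in the second, 4.4 kcal/mol apart, the lower in the first reaction; all other modes together give +2.2 in the first and +1.1 kcal/mol in the second. Formic acid and the epoxide on one side, ethylene and the diazene on the other, make up the pair: in this pair, as in 67 of 100 of its kind, the lower zero-point step is that of the reaction with a hydrogen among the atoms whose bonds form or break; here every pair of the kind is counted, whichever step leads, and only the two zero-point steps are compared. In the first reaction one stretch of a bond to hydrogen, a mode above 2,500 cm-1, is there in the two separate molecules and not at the saddle point: that of the bond that breaks; its zero-point energy comes off the barrier; all other modes together take back 1.1 kcal/mol of the 4.4 kcal/mol that the modes above 2,500 cm-1 put between the two zero-point steps.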